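Let us put the step on the board: `CCC[C:1]#[N+:2][C-:4](C)[C:3](C)=[O:9]>>CCC[c:1]1[n:2][c:4](C)[c:3](C)[o:9]1`. Look at what sits on the reacting atoms. C1 carries a propyl group and stands in a triple bond to N2. N2 bears a formal positive charge, and its only neighbours are C1 and C4. C4 bears a formal negative charge and carries a methyl group. C4 is also bonded to C3, the carbonyl carbon, which has a methyl group of its own and O9 as its oxygen. The product on the right has a five-membered ring. Its members are C1, N2, C4, C3 and O9, with the propyl group still on C1 and the two methyl groups still on C4 and C3.

The step drawn here, read from left to right, is a ring closure of a C-acyl nitrile ylide to an oxazole.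

One new bond is drawn, C1-O9, and it joins the two ends of the open chain. The drawing changes around it as well. C4-C3, a single bond on the left, gains double-bond character on the right. C3-O9, a double bond on the left, drops to a single bond in the ring, and C1-N2, a triple bond on the left, drops to a double bond.

What does it cost to bring O9 onto C1? One saddle point can carry several numbers, all of them correct. How far apart do they stand here, and where does the path end?

We begin by agreeing on terms: unless something else is named, an energy here is an electronic energy at ωB97M-V/def2-TZVP on geometries from B3LYP-D3(BJ)/def2-SVP in the gas phase and a barrier is counted from the reactant at its lowest located minimum. The ring closure faces a barrier that comes to 2.0 kcal/mol in electronic energy above the reactant at its lowest located minimum at ωB97M-V/def2-TZVP//B3LYP-D3(BJ)/def2-SVP in the gas phase.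

Now we leave the structures where they are and change only the method behind the energy. With the saddle point and the minima on both sides kept as optimised at B3LYP-D3(BJ)/def2-SVP, the barrier in electronic energy above the reactant at its lowest located minimum in the gas phase comes to 3.1 kcal/mol at B3LYP-D3(BJ)/def2-SVP, 2.6 kcal/mol at B3LYP-D3(BJ)/6-31G(d), 3.0 kcal/mol at B3LYP-D3(BJ)/def2-TZVP, 2.7 kcal/mol at PBE0-D3(BJ)/def2-TZVP and 2.0 kcal/mol at ωB97M-V/def2-TZVP.

Three of these can be read against the level that produced the geometries. With B3LYP-D3(BJ)/def2-SVP as the reference, B3LYP-D3(BJ)/6-31G(d)//B3LYP-D3(BJ)/def2-SVP moves the barrier, counted from the reactant at its lowest located minimum, by no more than 0.5 kcal/mol, in electronic energy in the gas phase: the two values count as about the same. Next, with B3LYP-D3(BJ)/def2-SVP as the reference, B3LYP-D3(BJ)/def2-TZVP//B3LYP-D3(BJ)/def2-SVP moves the barrier, counted from the reactant at its lowest located minimum, by no more than 0.1 kcal/mol, in electronic energy in the gas phase: the two values count as about the same. For the change of functional, with B3LYP-D3(BJ)/def2-SVP as the reference, PBE0-D3(BJ)/def2-TZVP//B3LYP-D3(BJ)/def2-SVP moves the barrier, counted from the reactant at its lowest located minimum, by no more than 0.4 kcal/mol, in electronic energy in the gas phase: the two values count as about the same.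

Where does the step lead? The closure shows a reaction energy of -41.1 kcal/mol in electronic energy between the minima at the two ends of the path at B3LYP-D3(BJ)/def2-SVP in the gas phase. It also shows a reaction energy of -50.3 kcal/mol in electronic energy between the minima at the two ends of the path at ωB97M-V/def2-TZVP//B3LYP-D3(BJ)/def2-SVP in the gas phase.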